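`CO[C:1]1=[N:4][C@H:6](c2ccccc2)[CH2:9]1`

Note to self: read the drawing properly before touching any energy. A methoxy group sits on C1. C6 carries a phenyl group and one hydrogen, and C9 is a methylene with two hydrogens. N4 has no substituent at all. The step as drawn: `CO[C:1]1=[N:4][C@H:6](c2ccccc2)[CH2:9]1>>CO[C:1](/[N:4]=[CH:6]/c1ccccc1)=[CH2:9]`.

On the left the skeleton is a four-membered ring. Walking around it from the methoxy carbon: C1 is double-bonded to N4, N4 is joined to C6, C6 to C9, and C9 is joined back to C1. On the right that ring is gone and an open chain runs C9, C1, N4, C6, with the methylene at one end and the phenyl group at the other. The methoxy group stays on C1 and the phenyl group stays on C6. C6 carries a stereo mark on the left and none on the right. As drawn, from left to right, this step is a four-electron ring opening of a 1-azetine.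

Bond bookkeeping from the two drawings. C9-C6 breaks, and it is the one bond that goes. C9-C1 rises to a double bond. N4-C6 rises to a double bond. C1-N4 drops to a single bond. No bond forms as drawn between atoms that were unconnected on the left. All four ring bonds are on the list.

What is open: how high is the climb out of the ring? Where among the bond changes does the transition state lie? What does the ring bond C9-C6 look like at the top, and how do the two ends of the path compare in energy?

Conventions: unless something else is named, an energy here is an electronic energy at B3LYP-D3(BJ)/def2-SVP in the gas phase, and a barrier is counted from the minimum at the reactant end of the path. Also, the bond orders are of Wiberg's kind, in the IAO basis and the charges are IAO charges.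

Is there an intermediate on the way, or one unbroken stretch? The path has a single stage.

Now along the path. The bond to look at throughout is C9-C6, the one ring bond that breaks. At 4% of the stretch of the path in which the bonds change the electronic energy at B3LYP-D3(BJ)/def2-SVP in the gas phase is 12.1 kcal/mol above the minimum at the reactant end of the path, with C9-C6 at 1.76 Å (bond order 0.90).

Next, the top of the climb, and where it sits among the bond changes. The transition state lies at 41% of the stretch of the path in which the bonds change. Judged by how far the bond changes have come, the transition state is central. And the height of the climb? The path carries a 28.4 kcal/mol barrier in electronic energy above the minimum at the reactant end of the path at B3LYP-D3(BJ)/def2-SVP in the gas phase. Beside it stands a 33.5 kcal/mol barrier in electronic energy above the minimum at the reactant end of the path at ωB97M-V/def2-TZVP//B3LYP-D3(BJ)/def2-SVP in the gas phase. At that saddle point, back to the same ring bond and its bond order. At 41% of the stretch of the path in which the bonds change the electronic energy at B3LYP-D3(BJ)/def2-SVP in the gas phase is 28.4 kcal/mol above the minimum at the reactant end of the path, with C9-C6 at 2.16 Å (bond order 0.53). At 41% of that stretch the path is not yet at its end: the energy there lies 30.5 kcal/mol above the minimum at the product end of the path. The step as a whole has a reaction energy in electronic energy between the minima at the two ends of the path at B3LYP-D3(BJ)/def2-SVP in the gas phase that comes to -2.1 kcal/mol. This step's reaction energy is better taken from ωB97M-V/def2-TZVP, which on the same geometries gives +4.4 kcal/mol. In electronic energy the path therefore ends above its start, not below. A path's ends need not be the lowest conformers: between the lowest located minima of the two sides, ωB97M-V/def2-TZVP gives an electronic reaction energy of +1.0 kcal/mol.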